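Notes on this one, for later. Start with what the forecaster could see: the two structures, the bonds that change, the level, the medium and the question asked. It could see no number of the calculation, so no energy, no length and no orbital.

Here is the step as drawn: `Br[C:3]([CH:7]=[CH2:6])=[CH2:4].c1cc(C[CH:1]=[O:9])co1>>Br[C:3]1=[CH:7][CH2:6][C@@H:1](Cc2ccoc2)[O:9][CH2:4]1`. As drawn, from left to right, this step is a hetero-Diels-Alder reaction of a diene with a heterodienophile. Partner A is `[CH2:6]=[CH:7][C:3](=[CH2:4])Br`, which bears C3, C4, C6 and C7, and partner B is `[O:9]=[CH:1]Cc1ccoc1`, which bears C1 and O9.

Reading the labels off partner A: the chain runs C4, C3, C7, C6, with one double bond between C3 and C4 and another between C7 and C6, and the bromine stands on C3. C4 and C6 are the two methylene ends. Partner B is quick to read: C1 is the aldehyde carbon, double-bonded to O9, and a methylene group joins C1 to a furan ring. In the product the partners share one ring of six atoms: C3, C7, C6, C1, O9, C4. Two bonds form, C6-C1 and C4-O9. C7-C3 rises to a double bond. C6-C7, C3-C4 and C1-O9 each drop to a single bond. The bromine stays on C3, and C1 becomes a stereocentre carrying the methylene link to the furan.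

The forecaster reasoned that the bromine on C3 would pull density away inductively and give it back only weakly, so the diene should be no strong nucleophile. The forecaster judged the aldehyde an ordinary one, with no acid present to activate it. It reasoned that a thermal pairing of this kind would be mismatched and slow, and it guessed a figure for the enthalpy of activation. The forecaster thought that the carbonyl carbon would be the electrophilic end. It reasoned that C6-C1 should therefore be the shorter forming bond at the saddle point. The forecaster expected C4-O9 to stay the longer one, with the oxygen lone pair and the diene end still apart. The forecaster guessed a figure for each of the two lengths. The forecaster pictured a moderately exothermic step with both forming bonds still long at the saddle point, and it concluded that the transition state would be central.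

Now the calculation, one question at a time. The path in question is the exo one, and the reacting atoms at its transition state form a ring of six atoms. How does that path run? Along the path the bonds change in one stage.

Then the energies. Energies are given in enthalpy at ωB97M-V/def2-TZVP//B3LYP-D3(BJ)/def2-SVP in the gas phase and a barrier is counted from the separated molecules, unless something else is named. Take the two ends of the step: the overall change comes to a -25.2 kcal/mol reaction energy in enthalpy between the separate, relaxed molecules of the two sides at ωB97M-V/def2-TZVP//B3LYP-D3(BJ)/def2-SVP in the gas phase. And how high is the climb between those ends? Level after level on the same structures (the saddle point and the minima on both sides, from B3LYP-D3(BJ)/def2-SVP), the barrier in enthalpy above the separated molecules in the gas phase reads 22.1 kcal/mol at B3LYP-D3(BJ)/def2-SVP, 25.6 kcal/mol at B3LYP-D3(BJ)/def2-TZVP, 23.6 kcal/mol at M06-2X/6-31G(d), 20.3 kcal/mol at PBE0-D3(BJ)/def2-SVP and 27.6 kcal/mol at ωB97M-V/def2-TZVP. The blind forecast of 27.0 kcal/mol for the barrier in enthalpy above the separated molecules at ωB97M-V/def2-TZVP//B3LYP-D3(BJ)/def2-SVP in the gas phase came out 0.6 kcal/mol too low, which counts as a hit.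

What does a continuum medium do to that climb? Going from the gas phase to a conductor-like polarizable continuum model of acetonitrile at B3LYP-D3(BJ)/def2-SVP, in electronic energy, raises the barrier, counted from the separated molecules, by 1.6 kcal/mol. Going from the gas phase to a conductor-like polarizable continuum model of toluene at B3LYP-D3(BJ)/def2-SVP, in electronic energy, moves the barrier, counted from the separated molecules, by 0.9 kcal/mol: the two values count as about the same. Going from the gas phase to the SMD (solvation model based on density) continuum model of toluene at B3LYP-D3(BJ)/def2-SVP, in electronic energy, moves the barrier, counted from the separated molecules, by 0.5 kcal/mol: the two values count as about the same.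

Back to the structures, to the saddle point itself, starting with the new carbon-carbon bond. The optimised structure has C6-C1 measuring 2.05 Å at the transition state. The forecast of 2.10 Å for C6-C1 came out 0.05 Å too long, which counts as a hit. Now the new bond to oxygen, where the same structure has C4-O9 measuring 2.02 Å. On that one, the forecast of 2.40 Å for C4-O9 came out 0.38 Å too long. For scale, the finished ring has C6-C1 measuring 1.53 Å at the product end of the path and C4-O9 measuring 1.41 Å.

The orbitals of the separate partners come next. Partner A has the HOMO of partner A at -6.8 eV at B3LYP-D3(BJ)/def2-SVP and the LUMO of partner A at -1.3 eV at B3LYP-D3(BJ)/def2-SVP. Partner B has the HOMO of partner B at -6.3 eV at B3LYP-D3(BJ)/def2-SVP and the LUMO of partner B at -0.9 eV at B3LYP-D3(BJ)/def2-SVP. Which pairing of orbitals lies closer? The gap from the HOMO of partner A to the LUMO of partner B at B3LYP-D3(BJ)/def2-SVP, 5.9 eV, is larger than the gap from the HOMO of partner B to the LUMO of partner A at B3LYP-D3(BJ)/def2-SVP, 5.0 eV.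

Before the electrons, a note on conventions: the bond orders are of Wiberg's kind, in the IAO basis and the charges are IAO charges, at B3LYP-D3(BJ)/def2-SVP. Across the two partners, partner A has given up 0.18 e of charge at the transition state, and partner B has taken up 0.18 e of charge at the transition state.

How far have the bonds come at the saddle point? The two new ones show C6-C1 with a bond order of 0.46 at the transition state and C4-O9 with a bond order of 0.37. Along the old framework the same structure has C7-C3 with a bond order of 1.40 and C6-C7 with a bond order of 1.42. Beside those stand C3-C4 with a bond order of 1.45 and C1-O9 with a bond order of 1.44. Put as progress, C6-C1 has made 47% of its change in bond order, and C4-O9 has made 38% of its change in bond order. On average the two forming bonds stand at 42% of their change in bond order, with a synchronicity of 0.89 at the transition state. The blind forecast that the transition state would be central holds: the transition state is central.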